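`CO[c:7]1nc[cH:5][n:2][n:9]1.Fc1ccc(C[C:3]#[CH:6])cc1`

A methoxy group sits on C7 of the six-membered ring `CO[c:7]1nc[cH:5][n:2][n:9]1`, and C7 has N9 as one ring neighbour. C5 carries a hydrogen and has N2 as a ring neighbour. In the alkyne `Fc1ccc(C[C:3]#[CH:6])cc1`, C6 is the terminal carbon and carries a hydrogen, while C3 carries a methylene group, which in turn bears a phenyl ring with fluorine in the para position. The reaction as drawn is `CO[c:7]1nc[cH:5][n:2][n:9]1.Fc1ccc(C[C:3]#[CH:6])cc1>>CO[c:7]1nc[cH:5][c:3](Cc2ccc(F)cc2)[cH:6]1.[N:2]#[N:9]`.

As drawn, from left to right, this step is a Diels-Alder reaction of a triazine or pyridazine with an alkyne in which dinitrogen leaves in the same kinetic step.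

From the saddle point the path followed at this level leads down to the aromatic ring and dinitrogen and passes the bicyclic adduct's geometry without stopping at a minimum.

What stands on each side? On the left are two molecules: the triazine, with three ring nitrogens, and the alkyne. On the right are also two molecules: `CO[c:7]1nc[cH:5][c:3](Cc2ccc(F)cc2)[cH:6]1`, a pyridine with one ring nitrogen, and `[N:2]#[N:9]`, which is dinitrogen.

Which bonds are new on the product side? Two bonds form, C7-C6 and C5-C3. Each joins one end of the alkyne to a ring carbon of the triazine: the terminal carbon C6 bonds to the methoxy-bearing C7, and C3, with its methylene group, bonds to C5.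

Which bonds are gone? Two bonds break, C7-N9 and N2-C5. These are the two ring bonds that tie the adjacent atoms N2 and N9 to the rest of the triazine. The pair N9-N2 leaves as a separate molecule, with a triple bond between its two atoms.

What takes the place of that pair in the ring? C3 and C6 do, and the new ring is again six-membered. The triple bond C6-C3 of the alkyne is a ring bond of the pyridine.

The energies are electronic, in the gas phase; the geometries come from B3LYP-D3(BJ)/def2-SVP and stay the same at both levels; reaction energies are differences between the separate, relaxed molecules of the two sides.

At M06-2X/def2-TZVP this step's reaction energy is -99.1 kcal/mol; at ωB97M-V/def2-TZVP it is -100.6 kcal/mol: the reaction energy shifts by -1.5 kcal/mol.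

For this class (296 counted steps), the median shift is -1.4 kcal/mol, with eight of ten between -1.8 kcal/mol and -0.9 kcal/mol; among those counted, this step lies inside that span.

For a further step of this class, its reaction energy at M06-2X/def2-TZVP less 1.4 kcal/mol stands for the one at ωB97M-V/def2-TZVP, give or take 0.5 kcal/mol, that span's farthest reach from its median; what the margin covers is the shift's spread among the counted steps, not the error of either level.

Worked on this step, -99.1 kcal/mol less 1.4 kcal/mol makes -100.5 kcal/mol, where ωB97M-V/def2-TZVP gives -100.6 kcal/mol; the two values lie 0.1 kcal/mol apart, inside the margin; without the median shift the two values lie 1.5 kcal/mol apart.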